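`F[C:4]([CH:9]=[CH2:2])=[CH2:7].O=C1OCC[C:3]1=[CH2:1]`

Ring of atoms where the bonds change: C1, C2, C9, C4, C7, C3, six atoms in that order around the transition state, on the endo path. The whole reaction as drawn: `F[C:4]([CH:9]=[CH2:2])=[CH2:7].O=C1OCC[C:3]1=[CH2:1]>>O=C1OCC[C@@:3]12[CH2:7][C:4](F)=[CH:9][CH2:2][CH2:1]2`.

The diene is `F[C:4]([CH:9]=[CH2:2])=[CH2:7]`, four carbons in a chain, C7, C4, C9, C2. C7 and C2 are its two methylene ends, and C4 and C9 are its two inner carbons. The fluorine is on C4, and it is the diene's one substituent. C9 carries one hydrogen.

The other partner is `O=C1OCC[C:3]1=[CH2:1]`, a five-membered ring holding an ester group: the carbonyl carbon, the ring oxygen, two methylene carbons, and C3. C3 is bonded directly to the carbonyl carbon. Outside the ring, C3 has a double bond to the methylene carbon C1, which carries two hydrogens and no other group. Both substituents of this alkene, then, are on C3, and both belong to the ring.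

Two bonds form in this step: C2-C1 joins a methylene end of the diene to the methylene carbon of the alkene, and C7-C3 joins the fluorine-side end of the diene to the ring carbon. In the same step, C1-C3 drops to a single bond, C4-C7 drops to a single bond, C2-C9 drops to a single bond, and C9-C4 rises to a double bond.

The product is `O=C1OCC[C@@:3]12[CH2:7][C:4](F)=[CH:9][CH2:2][CH2:1]2`. Its new six-membered carbon ring runs C3, C7, C4, C9, C2, C1. C3 is now a spiro centre shared with the five-membered ring, which comes through intact, so the carbonyl carbon stays bonded to C3. The fluorine stays on C4, now an alkene carbon, and C7 alone separates C4 from C3.

This reaction's class has a card, which rests on 43 reactions of our own computing; each is, as drawn, a Diels-Alder reaction, and has a path that joins its two ends; all of them are computed here along the path that puts the dienophile's carbonyl, cyano or nitro group endo (under the diene, towards its two inner carbons) and places the carbon that bears it 1,3 to the diene's substituted carbon on the new ring, and pair a 2-substituted open-chain diene with a 1,1-disubstituted alkene. At ωB97M-V/def2-TZVP//B3LYP-D3(BJ)/def2-SVP in the gas phase, all energies are electronic; a barrier counts from the separated molecules. The card's barriers have a median of 16.9 kcal/mol; eight of ten lie between 14.4 kcal/mol and 19.2 kcal/mol. Tried on its own members, each left out in turn, the median of the others misses the calculated barrier by 1.6 kcal/mol on the mean; 63% of these estimates lie within two kcal/mol. The card's estimate for this reaction, made without it, comes to 16.9 kcal/mol. Its calculated barrier is 20.0 kcal/mol. Against the card's middle eight tenths this barrier lies over the span's upper end. The estimate is 3.1 kcal/mol too low; this miss is larger than the card's mean error, 1.6 kcal/mol. At the saddle point, for C2-C1 eight of ten of the card's reactions have 1.98 Å to 2.11 Å, the card estimates 2.04 Å, and the calculation gives 2.08 Å; for C7-C3 eight of ten of the card's reactions have 2.44 Å to 2.68 Å, the card estimates 2.56 Å, and the calculation gives 2.50 Å. Judged by how far the bond changes have come, the transition state is early.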